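The chloro member: `CO[C@H:4]1[CH:6]=[C:9](Cl)[C:2]1=O>>CO/[CH:4]=[CH:6]\[C:9](Cl)=[C:2]=O`. The formyl member: `CO[C@H:4]1[CH:6]=[C:9](C=O)[C:2]1=O>>CO/[CH:4]=[CH:6]\[C:9](C=O)=[C:2]=O`. The two reactions drawn here belong to one class: read from left to right, each is an electrocyclic ring opening of a cyclobutenone to a vinylketene.

The chloro member carries a chlorine atom on C9, and the formyl member carries a formyl group at that position; this one group is the single change between the two structures. Each reactant is a four-membered ring ketone. Going round the ring, C2 is the carbonyl carbon, C4 bears the methoxy group, C6 bears a hydrogen, and C9 is joined to C6 by the ring double bond. In both members C2-C4 breaks. C2-C9 rises to a double bond, C9-C6 drops to a single bond, and C6-C4 rises to a double bond. The changed group stands on C9, next to C2, an end of the breaking bond, and C9 is itself part of two bonds that change order. Each product is an open chain: C2 is the ketene carbon, still holding its oxygen, C9 keeps the chlorine or the formyl group, and C4 keeps the methoxy group.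

No structure is optimised anew in the solvent model: the geometries are the gas-phase ones; both members' barriers are counted from the reactant at its lowest located minimum; the kind of energy and the level stay the same throughout: electronic energy, at B3LYP-D3(BJ)/def2-SVP; at 1.0 kcal/mol or less a gap counts as too close to call. The chloro member comes to a barrier of 32.6 kcal/mol in the gas phase, the formyl member to one of 28.5 kcal/mol; the gap is 4.1 kcal/mol, and the lower barrier is the formyl member's. In a conductor-like polarizable continuum model of acetonitrile the barrier is 33.5 kcal/mol for the chloro member and 28.4 kcal/mol for the formyl member; between the two lies a gap of 5.1 kcal/mol, the formyl member being the lower. The barriers move by +0.9 kcal/mol for the chloro member and by -0.1 kcal/mol for the formyl member between the gas phase and the conductor-like model of acetonitrile; with its sign, as the formyl member's barrier less the chloro member's, the gap reads -4.1 kcal/mol and then -5.1 kcal/mol: a move of 1.0 kcal/mol. With 350 pairs of 307 reactions of this class counted, a single barrier moves by a median of 1.4 kcal/mol, the gap of a pair by a median of 0.4 kcal/mol, signs left aside; eight of ten gaps stay within 0.7 kcal/mol; the order that is called in the gas phase, in 237 pairs, stands in the conductor-like model of acetonitrile in 213, is turned round in none and is too close to call in 24; the count takes in this pair too. With a further pair of the class in view, the gap in the gas phase stands for the gap in the conductor-like model of acetonitrile, give or take 0.7 kcal/mol in eight cases of ten; a single barrier is another matter: its median move, 1.4 kcal/mol, is at least twice the gap's, 0.4 kcal/mol; these numbers are on the change of medium alone, not on how true the continuum model is. For this pair the gap's move is 1.0 kcal/mol: beyond the 0.7 kcal/mol that covers eight cases of ten; the order of the two holds, with the formyl member the lower in the gas phase as in the conductor-like model of acetonitrile.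

How often such an estimate holds was counted on some computed cases of the class; for further cases it may hold less often.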